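Here is the reaction on the board: `c1c([N+](=O)[O-])ccc(c1)-c1cc2c(ncnc2s1)Nc1cc(ccc1)[C:5]#[CH:2].c1c(C[N:4]=[N+:7]=[N-:3])ccc(F)c1>>N(c1cc(ccc1)-[c:5]1[n:3][n:7][n:4](Cc2ccc(cc2)F)[cH:2]1)c1c2cc(sc2ncn1)-c1ccc(cc1)[N+](=O)[O-]`. Take the structures as drawn. C5 is the inner alkyne carbon, and it carries a benzene ring. Meta on that ring stands a secondary amine nitrogen, which links the ring to a fused thiophene and pyrimidine core with a nitrophenyl group on the thiophene. C2 is the terminal alkyne carbon, and it carries its hydrogen. On the other partner, N4 carries the methylene of the fluorobenzyl group, N7 is the central azide nitrogen, and N3 is the terminal one, with no substituent.

What has to happen? Compare the two sides. C2-N4 forms and C5-N3 forms. C2-C5, N4-N7 and N7-N3 stay bonded, and nothing in the drawing breaks. The product has a five-membered triazole ring. The drawing shows a cycloaddition of an azide to a terminal alkyne that gives the 1,4-triazole.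

Now put your questions. Do the new bonds have equal lengths at the transition state? What happens there to the bonds of the alkyne and the azide? How high is the barrier, and where does the step finish? OrbMol v2 (a neural network potential) produced the energies and geometries. The potential stands in for ωB97M-V with def2-TZVPD. Energies and geometries both carry a correction from a small network trained on related steps at the potential's target DFT level.

Look at the saddle point. In the calculation, C2-N4 in the transition state, 2.09 Å, is shorter than C5-N3, 2.21 Å. For comparison, the triazole has C2-N4 measuring 1.35 Å at the end of the path and a C5-N3 distance of 1.36 Å at the end of the path.

What bonding do the distances at the transition state carry? Before we read that, note that GFN2-xTB supplied both the charges and the Wiberg bond orders. For the new bonds you read a bond order of 0.28 for C2-N4 in the transition structure and a bond order of 0.24 for C5-N3. And the bonds that were there in the reactants? The alkyne carbons have a bond order of 2.53 for C2-C5 at the saddle point. In the azide you find a bond order of 1.46 for N4-N7 and a bond order of 2.10 for N7-N3.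

On to the energies. For what comes next, barriers are counted from the complex of both partners, in gas-phase electronic energy. How high is the climb? The computation returns a 28.1 kcal/mol barrier. And where does the step finish? It comes out with a reaction energy of -65.3 kcal/mol from start to end of the path. Just one starting arrangement and conformer of the partners was followed.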